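`CC(=O)c1cccc(-[c:8]2[n:2][s:4][c:3](=O)[o:6]2)c1`

I start with the drawing. One small ring carries the whole step, so I read it atom by atom. C8 carries an aryl ring, and that aryl ring bears an acetyl group. Inside the small ring, C8 is bonded to N2 and to O6. N2 is bonded on to S4. S4 is bonded to C3, and C3 carries an exocyclic carbonyl oxygen and closes back to O6. That makes a ring of five atoms: C8, N2, S4, C3, O6. The acetyl group stands unchanged on both sides of the arrow, so I leave it alone. Now I write the step down in full: `CC(=O)c1cccc(-[c:8]2[n:2][s:4][c:3](=O)[o:6]2)c1>>CC(=O)c1cccc([C:8]#[N+:2][S-:4])c1.O=[C:3]=[O:6]`. The step drawn here, read from left to right, is a loss of carbon dioxide from a 1,3,4-oxathiazol-2-one to a nitrile sulfide.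

What must change? C8-O6 breaks. S4-C3 breaks. On the right, C8 and N2 are drawn with a triple bond, with a positive formal charge on N2 and a negative one on S4. C3 and O6 are drawn with a double bond, in carbon dioxide, and the exocyclic oxygen leaves with them. N2 and S4 stay bonded. That is all I can read off the lines.

So what should happen when the ring opens? The forecaster expected a single stage, with one transition state and no intermediate. It reasoned that S4-C3 would stretch first because a sulfur-carbonyl linkage should be soft and easily stretched. It thought that C8-O6 would lag behind as a short ring bond with partial conjugation. The forecaster argued that the gain from carbon dioxide would be offset by the high-energy dipole on the other side. It concluded that the transition state should sit roughly midway. The forecaster reasoned that the barrier would have to pay for two broken ring bonds and the lost cyclic delocalization.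

Now I turn to the calculation. The level is B3LYP-D3(BJ)/def2-SVP in the gas phase and the energies are given in electronic energy, unless something else is named; a barrier is counted from the minimum at the reactant end of the path. By bond order is meant the Wiberg bond order in the IAO basis.

I pick two bonds to watch, C8-O6 and S4-C3, and I follow their lengths, their bond orders and the energy. I begin at the reactant end of the stretch. 1% into the stretch of the path in which the bonds change, the electronic energy at B3LYP-D3(BJ)/def2-SVP in the gas phase stands at 6.4 kcal/mol above the minimum at the reactant end of the path; C8-O6 is 1.45 Å long (bond order 0.96), S4-C3 is 1.84 Å long (0.98).

Next question: where does the top of the climb stand? The transition state lies at 48% of the stretch of the path in which the bonds change.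

How high is that top? The climb comes out as a barrier of 33.9 kcal/mol in electronic energy above the minimum at the reactant end of the path at B3LYP-D3(BJ)/def2-SVP in the gas phase. Beside it stands a barrier of 41.6 kcal/mol in electronic energy above the minimum at the reactant end of the path at ωB97M-V/def2-TZVP//B3LYP-D3(BJ)/def2-SVP in the gas phase. For the height of the climb, the blind forecast of 34.0 kcal/mol for the barrier in electronic energy above the minimum at the reactant end of the path at B3LYP-D3(BJ)/def2-SVP in the gas phase was 0.1 kcal/mol too high, which counts as a hit.

I commit to that and go on to the two bonds. Do they change together, or one after the other? I take each in turn. C8-O6 reaches half of its change at 32% of the stretch of the path in which the bonds change. S4-C3 reaches half of its change at 48% of that stretch. At the transition state, C8-O6 is further along than S4-C3. The blind forecast that S4-C3 would change before C8-O6 along the path does not hold: along the path S4-C3 lags behind C8-O6.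

How many stages does the path run in? The forecast that the path would run in one stage holds: along the path the bonds change in one stage.

And where does the saddle point stand, once I judge it by the bonds and by nothing else? The forecast that the transition state would be central does not hold: judged by how far the bond changes have come, the transition state is late.

One thing is left to check. I pass the saddle point and look at the same two bonds once more. 98% into the stretch of the path in which the bonds change, the electronic energy at B3LYP-D3(BJ)/def2-SVP in the gas phase stands at 19.8 kcal/mol above the minimum at the reactant end of the path; C8-O6 is 2.47 Å long (bond order 0.02), S4-C3 is 2.72 Å long (0.10). At 98% of that stretch the path is not yet at its end: the energy there lies 11.3 kcal/mol above the minimum at the product end of the path. The calculation gives an 8.5 kcal/mol reaction energy in electronic energy between the minima at the two ends of the path at B3LYP-D3(BJ)/def2-SVP in the gas phase. On the same geometries the more reliable ωB97M-V/def2-TZVP gives this step a reaction energy of +17.5 kcal/mol.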